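`C/C(c1ccncc1)=[C:7]1\[CH2:9][C:2](=O)[O:1]1`

Look at what sits on each ring atom before anything else. The reactant holds a ring of four atoms, one of them an oxygen. C2 carries the carbonyl oxygen and is bonded to O1 and to the methylene carbon C9. C7 is bonded to O1 and C9, and its double bond leaves the ring to a carbon that bears a methyl group and a pyridine ring, joined through the carbon opposite the nitrogen. Here is the step as drawn: `C/C(c1ccncc1)=[C:7]1\[CH2:9][C:2](=O)[O:1]1>>CC(c1ccncc1)=[C:7]=[CH2:9].O=[C:2]=[O:1]`. As drawn, from left to right, this step is a loss of carbon dioxide from a 4-alkylidene beta-lactone to an allene.

Which bonds must change? C9-C2 and O1-C7 break. C9-C7 rises to a double bond, and C2-O1 rises to a double bond in the departing carbon dioxide.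

What should you expect from these structures? Here is how a forecaster reasoned from them alone. The forecaster reasoned that the ring carbon-oxygen bond would be the weakest link. It reasoned that stretching O1-C7 would put negative charge on the oxygen of an incipient carboxylate and positive charge on C7. The forecaster expected the carbon bearing the methyl and aryl groups to relieve that charge. O1-C7 should lengthen first, and C9-C2 should follow in the same stage. The whole step should run through a single transition state with no intermediate. That transition state was expected to lie central on the path. The forecaster thought the barrier would come from the cost of breaking two ring bonds at once with poor orbital overlap.

Now to the calculation. What follows is electronic energy at B3LYP-D3(BJ)/def2-SVP in the gas phase wherever nothing else is named, with each barrier counted from the minimum at the reactant end of the path. Bear in mind too that by bond order is meant the Wiberg bond order in the IAO basis.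

Keep your eye on C9-C2 and O1-C7: at 4% of the stretch of the path in which the bonds change the electronic energy at B3LYP-D3(BJ)/def2-SVP in the gas phase is 13.7 kcal/mol above the minimum at the reactant end of the path, with C9-C2 at 1.52 Å (bond order 0.93), O1-C7 at 1.62 Å (0.86).

Where does the transition state lie? The transition state lies at 58% of the stretch of the path in which the bonds change. Regarding its position, the blind forecast that the transition state would be central does not hold: the two breaking bonds have made 61% of their change in bond order at the transition state, on average: by that measure (under 40% early, over 60% late) it is late; where it lies on the way, in per cent of the stretch, is another measure.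

How high does it stand? The calculation gives a barrier in electronic energy above the minimum at the reactant end of the path at ωB97M-V/def2-TZVP//B3LYP-D3(BJ)/def2-SVP in the gas phase that comes to 53.8 kcal/mol. Its counterpart on the path's own profile is a barrier in electronic energy above the minimum at the reactant end of the path at B3LYP-D3(BJ)/def2-SVP in the gas phase that comes to 49.7 kcal/mol. The blind forecast of 38.0 kcal/mol for the barrier in electronic energy above the minimum at the reactant end of the path at B3LYP-D3(BJ)/def2-SVP in the gas phase lies 11.7 kcal/mol under the calculated value.

Do the two bonds change together or one after the other? The blind forecast that O1-C7 would change before C9-C2 along the path holds: along the path C9-C2 lags behind O1-C7. O1-C7 is half changed at 41% of the stretch of the path in which the bonds change, and C9-C2 is half changed at 63% of that stretch.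

As to the overall shape, the blind forecast that the path would run in one stage holds: the path runs in one stage.

Now take C9-C2 and O1-C7 once more: at 95% of the stretch of the path in which the bonds change the electronic energy at B3LYP-D3(BJ)/def2-SVP in the gas phase is 28.2 kcal/mol above the minimum at the reactant end of the path, with C9-C2 at 2.21 Å (bond order 0.10), O1-C7 at 2.43 Å (0.02). At 95% of that stretch the path is not yet at its end: the energy there lies 31.0 kcal/mol above the minimum at the product end of the path. The whole step has a reaction energy of -2.8 kcal/mol in electronic energy between the minima at the two ends of the path at B3LYP-D3(BJ)/def2-SVP in the gas phase.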